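Which nitrogen of this azide bonds to which carbon of this alkyne, and how high is the barrier each way? Let us start from the drawings and leave the energies until we need them.

The azide is `C[N:6]=[N+:8]=[N-:9]`. Its methyl group sits on N6, N8 stands in the middle of the chain, and N9 at the open end carries no group. The alkyne is `CCOC(=O)C[C:7]#[CH:5]`. Its triple bond joins C7 and C5. C5 carries a single hydrogen. C7 carries a methylene group, and that methylene group carries the ester group.

Each end of the azide has to meet one end of the alkyne, and that can happen in two orientations. One orientation is `C[N:6]=[N+:8]=[N-:9].CCOC(=O)C[C:7]#[CH:5]>>CCOC(=O)C[c:7]1[n:6](C)[n:8][n:9][cH:5]1`. In it, N6-C7 forms and N9-C5 forms. The ring that closes has five atoms, and the methyl group and the side chain end up on neighbouring ring atoms, as in `CCOC(=O)Cc1cnnn1C`. We call this the substituted carbon at substituted nitrogen path. The other orientation is `C[N:6]=[N+:8]=[N-:9].CCOC(=O)C[C:7]#[CH:5]>>CCOC(=O)C[c:7]1[n:9][n:8][n:6](C)[cH:5]1`. In it, N6-C5 forms and N9-C7 forms. This substituted carbon at terminal nitrogen path leads to `CCOC(=O)C[c:7]1[cH:5][n:6](C)[n:8][n:9]1`, where C5 stands between the methylated nitrogen and the carbon with the side chain.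

Now for a blind forecast made from these drawings alone. The forecaster reasoned that the methyl group and the side chain would repel each other in the path that sets them side by side. It argued that the ester group would withdraw density through the methylene carbon and would make C7 the more electrophilic alkyne carbon. The forecaster mistakenly thought that N9 would carry the larger share of the negative charge and would be the more nucleophilic end, though in an alkyl azide both are true of the substituted nitrogen, N6. It reasoned that N9 and C7 would therefore be the better pairing. The forecaster judged that both effects would point the same way and that neither would be large. The forecaster expected that the substituted carbon at terminal nitrogen path would have the lower barrier by a small margin.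

For the energies, unless the sentence names something else, read every energy as electronic energy at ωB97M-V/def2-TZVP on geometries from B3LYP-D3(BJ)/def2-SVP in the gas phase and every barrier as measured from the separated molecules. The blind forecast that the substituted carbon at terminal nitrogen path would have the lower barrier does not hold: the barrier in electronic energy above the separated molecules at ωB97M-V/def2-TZVP//B3LYP-D3(BJ)/def2-SVP in the gas phase on the substituted carbon at terminal nitrogen path, 19.5 kcal/mol, is higher than that on the substituted carbon at substituted nitrogen path, 17.3 kcal/mol. On the size of the gap, the blind forecast of 1.5 kcal/mol for the gap by which the substituted carbon at terminal nitrogen path would lie below the other, both barriers taken in electronic energy above the separated molecules at ωB97M-V/def2-TZVP//B3LYP-D3(BJ)/def2-SVP in the gas phase, came out 3.7 kcal/mol too large.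

In the calculation, the substituted carbon at substituted nitrogen path is favoured over the substituted carbon at terminal nitrogen path, of the paths computed. As a single figure, the barrier in electronic energy above the separated molecules at ωB97M-V/def2-TZVP//B3LYP-D3(BJ)/def2-SVP in the gas phase of the substituted carbon at substituted nitrogen path lies 2.2 kcal/mol below that of the substituted carbon at terminal nitrogen path.

What do the two transition states look like? To follow the forming bonds, note that by bond order is meant the Wiberg bond order in the IAO basis, at B3LYP-D3(BJ)/def2-SVP. Take the substituted carbon at substituted nitrogen path: N6-C7 stands at 21% of its change in bond order at the transition state of the substituted carbon at substituted nitrogen path, and N9-C5 stands at 24% of its change in bond order. At the transition state of the substituted carbon at substituted nitrogen path, N9-C5 and N6-C7 are about equally far along. On the other path, N6-C5 stands at 22% of its change in bond order at the transition state of the substituted carbon at terminal nitrogen path, and N9-C7 stands at 21% of its change in bond order. At the transition state of the substituted carbon at terminal nitrogen path, N6-C5 and N9-C7 are about equally far along.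

Now set the two side by side. How far have the forming bonds come on average? The mean share of their change in bond order that the two forming bonds have made at the transition state of the substituted carbon at terminal nitrogen path, 21%, and that at the transition state of the substituted carbon at substituted nitrogen path, 23%, are about the same. On evenness between the two forming bonds, the synchronicity at the transition state of the substituted carbon at substituted nitrogen path, 0.91, is smaller than that at the transition state of the substituted carbon at terminal nitrogen path, 0.97. Where does each saddle point sit on its path? The transition state is early in both paths.

And the products? The reaction energy in electronic energy between the separate, relaxed molecules of the two sides at ωB97M-V/def2-TZVP//B3LYP-D3(BJ)/def2-SVP in the gas phase on the substituted carbon at terminal nitrogen path, -78.3 kcal/mol, and that on the substituted carbon at substituted nitrogen path, -77.4 kcal/mol, are about the same. Last, the level that produced the geometries can be asked the same question about the barriers, and there the barrier in electronic energy above the separated molecules at B3LYP-D3(BJ)/def2-SVP in the gas phase on the substituted carbon at terminal nitrogen path, 14.1 kcal/mol, is higher than that on the substituted carbon at substituted nitrogen path, 10.7 kcal/mol.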